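`[CH2:4]=[NH+:5][CH2-:2].C1C[CH:8]=[C:6](C2OCCO2)C1`

The bonds to be made are C4-C8 and C2-C6, and no bond is drawn as breaking outright in the step `[CH2:4]=[NH+:5][CH2-:2].C1C[CH:8]=[C:6](C2OCCO2)C1>>C1C[C@H:8]2[CH2:4][NH:5][CH2:2][C@@:6]2(C2OCCO2)C1`. C4-N5 drops to a single bond, and C8-C6 drops to a single bond.

What do the partners bring? The dipole `[CH2:4]=[NH+:5][CH2-:2]` is a chain of three atoms. N5 stands in the middle, carries one hydrogen and bears the positive formal charge, C4 is the methylene end double-bonded to it, and C2 is the other methylene end, with the negative formal charge. The alkene `[CH:8]1=[C:6](C2OCCO2)CCC1` holds its double bond in a ring of five carbons. That double bond is C8-C6. C8 carries one hydrogen and C6 carries none, but C6 bears the second ring of the molecule, which holds two oxygen atoms.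

The product `C1C[C@H:8]2[CH2:4][NH:5][CH2:2][C@@:6]2(C2OCCO2)C1` carries no formal charge and holds three rings of five atoms each. The new ring runs through C4, N5, C2, C6 and C8 in that order, and C6 is now bonded to four carbon atoms. C8 and N5 each keep their hydrogen.

The step drawn here, read from left to right, is a 1,3-dipolar cycloaddition of an azomethine ylide to an alkene. The group on the reacting carbon of the ring sits under the dipole's middle atom, and the ring that holds the reacting double bond points away from that atom.

What the drawing leaves open is the height of the barrier, the place of the transition state on the path and the order in which the two new bonds change. The setting, unless another is named: electronic energy, B3LYP-D3(BJ)/def2-SVP, the gas phase, with a barrier measured from the complex of the two partners. The bond orders are of Wiberg's kind, in the IAO basis.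

Look at the atom pairs C4, C8 and C2, C6 on the way up: at 25% of the stretch of the path in which the bonds change, the electronic energy at B3LYP-D3(BJ)/def2-SVP in the gas phase is 3.6 kcal/mol above the complex of the two partners, with C4-C8 at 2.67 Å (bond order 0.14), C2-C6 at 2.67 Å (0.12).

Where does the transition state lie? 35% of the stretch of the path in which the bonds change lies before the transition state.

How high is it? The calculation gives a barrier of 4.1 kcal/mol at B3LYP-D3(BJ)/def2-SVP in the gas phase, in electronic energy, above the complex of the two partners. Beside it stands a barrier of 4.7 kcal/mol at ωB97M-V/def2-TZVP//B3LYP-D3(BJ)/def2-SVP in the gas phase, in electronic energy, above the complex of the two partners.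

How far have the bond changes come at that saddle point? Judged by how far the bond changes have come at the transition state, 20% on average (under 40% early, over 60% late), the transition state is early; the per cent of the stretch says where it lies on the way, which is another measure.

Do C4-C8 and C2-C6 change together, or one after the other? Along the path C4-C8 and C2-C6 change together. C4-C8 is half changed at 56% of the stretch of the path in which the bonds change, and C2-C6 is half changed at 58% of that stretch. The path runs in two stages through a single transition state, with no minimum between them.

Look again at C4-C8 and C2-C6, now on the far side of the barrier: at 98% of the stretch of the path in which the bonds change, the electronic energy at B3LYP-D3(BJ)/def2-SVP in the gas phase is 48.0 kcal/mol below the complex of the two partners, with C4-C8 at 1.68 Å (bond order 0.93), C2-C6 at 1.74 Å (0.89). From the point at 98% of that stretch the energy has 13.2 kcal/mol yet to fall to the minimum at the product end of the path. The step has a -61.2 kcal/mol reaction energy at B3LYP-D3(BJ)/def2-SVP in the gas phase, in electronic energy, between the minima at the two ends of the path. For steps of this kind the more reliable ωB97M-V/def2-TZVP puts the reaction energy about 9 kcal/mol lower than B3LYP-D3(BJ)/def2-SVP does, which would make it about -70 kcal/mol for this step.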